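What has to happen to the bonds in `C[C:4]1([O:8][C:6](=O)O)C[O:7]1>>C[C:4](C[O:7][C:6](=O)O)=[O:8]`, and how high is the barrier for it?

C6-O7 has to form, C6-O8 and C4-O7 have to break, and C4-O8 rises to a double bond. Steps of two public data sets, computed anew, with the same pattern of forming, breaking and order-changing bonds between the same elements make up its class.

Start with the reactant, a single neutral molecule, and with the rest of the atoms around those four bonds. It contains an epoxide, a three-membered ring made of C4, O7 and a methylene carbon. C4 carries no hydrogen: its four neighbours are O7, the ring methylene carbon, a methyl group and O8. O8 stands outside the ring and links C4 to C6. C6 is the central carbon of a monoester of carbonic acid: besides O8 it bears a doubly bonded oxygen and a hydroxyl group. O7 has two neighbours in the reactant, C4 and the methylene carbon, and has no bond to C6.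

No second molecule takes part, so every change happens within this one skeleton. The doubly bonded oxygen and the hydroxyl group on C6 stay as drawn on both sides of the arrow, and so do the methyl group on C4 and the bond from the methylene carbon to O7. At the saddle point, the reacting atoms C4, O7, C6 and O8 form a ring of four atoms.

The product is an open chain in which the epoxide ring is gone. C4 is a ketone carbon, doubly bonded to O8, and the new C6-O7 bond makes O7 the link between the methylene carbon and the carbonate carbon.

Counted from the minimum at the reactant end of the path: electronic energies, gas phase, geometries from B3LYP-D3(BJ)/def2-SVP throughout. This step's barrier is 40.9 kcal/mol at B3LYP/def2-SVP and 40.1 kcal/mol at B3LYP-D3(BJ)/def2-SVP: it moves by -0.8 kcal/mol. Its class, 112 steps computed alike, has a median of -0.7 kcal/mol for that change, with eight of ten from -1.5 kcal/mol to -0.1 kcal/mol: this step lies inside that span. Add the class's median to a barrier at B3LYP/def2-SVP: in eight of ten or more of these steps the sum lay within 0.8 kcal/mol of the barrier at B3LYP-D3(BJ)/def2-SVP; on a next step of the class allow for as much. This step's own sum, 40.2 kcal/mol, misses its barrier at B3LYP-D3(BJ)/def2-SVP by 0.1 kcal/mol: within the allowance; with nothing added the two barriers lie 0.8 kcal/mol apart; this step is one of the 112 steps counted.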